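What can be read off the drawing alone? The reactant `[H]/N=[N:1]/C=[C:7](/N)[CH:2](C)C` has an isopropyl group whose central carbon, C2, is bonded to C7. C7 also carries an amino group and is doubly bonded to a carbon that is in turn attached to N1. N1 is one end of a nitrogen-nitrogen double bond whose other nitrogen bears a hydrogen. In the product `C[CH:2](C)[N:1]([NH-])C=[C:7]=[NH2+]` the isopropyl group sits on N1. Two bonds change: C2-C7 breaks and C2-N1 forms. The reacting atoms and the carbon between C7 and N1 make a ring of four atoms at the transition state. The product is drawn with a negative formal charge on the outer nitrogen and a positive one on the former amino nitrogen, which now ends a cumulated chain through C7.

What would one expect before seeing any number? The forecaster reasoned that a saturated alkyl carbon would have no comfortable way to bridge the two ends of the chain, and it expected such a shift to be costly. It thought that the amino group on C7 would help the old bond to open, with the secondary carbon tolerating some cationic character. The forecaster therefore expected the breaking to come ahead of the making. It judged that the charge-separated product would lie high, and it expected a late transition state. It also pictured a phase of stretching and charge buildup and then a separate phase in which C2 would settle on nitrogen, a path in two stages.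

Each of these claims needs its own check, and some conventions have to be fixed beforehand. On energies, what follows is electronic energy at B3LYP-D3(BJ)/def2-SVP in the gas phase wherever nothing else is named, with each barrier counted from the minimum at the reactant end of the path. On the electronic descriptors, charges are IAO charges and bond orders are Wiberg bond orders in the IAO basis.

Where do the two bonds stand on the way up, and what has been paid there? The calculation gives a point to inspect: at 24% of the stretch of the path in which the bonds change the electronic energy at B3LYP-D3(BJ)/def2-SVP in the gas phase is 68.4 kcal/mol above the minimum at the reactant end of the path, with C2-N1 at 2.40 Å (bond order 0.06), C2-C7 at 2.13 Å (0.75).

How high is the top? The calculation gives an 84.9 kcal/mol barrier in electronic energy above the minimum at the reactant end of the path at B3LYP-D3(BJ)/def2-SVP in the gas phase. A second functional on the same geometries gives a 92.6 kcal/mol barrier in electronic energy above the minimum at the reactant end of the path at ωB97M-V/def2-TZVP//B3LYP-D3(BJ)/def2-SVP in the gas phase. On the height, the blind forecast of 65.0 kcal/mol for the barrier in electronic energy above the minimum at the reactant end of the path at B3LYP-D3(BJ)/def2-SVP in the gas phase came out 19.9 kcal/mol too low.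

Where on the path does that top lie? According to the calculation, the transition state lies at 56% of the stretch of the path in which the bonds change. On the position, the blind forecast that the transition state would be late does not hold: judged by how far the bond changes have come, the transition state is central.

Which bond has come further there? In the calculation, C2-C7 is further along than C2-N1 at the transition state. On the sequence, the blind forecast that C2-C7 would change before C2-N1 along the path holds: along the path C2-C7 changes before C2-N1.

Is there any break in the course of the path? On its shape, the forecast that the path would run in two stages does not hold: the path has a single stage.

What remains is the product side, where the thing to look at is the contact of C2 with nitrogen and what is left of its tie to C7: at 97% of the stretch of the path in which the bonds change the electronic energy at B3LYP-D3(BJ)/def2-SVP in the gas phase is 56.4 kcal/mol above the minimum at the reactant end of the path, with C2-N1 at 1.68 Å (bond order 0.80), C2-C7 at 2.62 Å (0.06).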